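`C/[CH:8]=[CH:1]/[CH2:7][Si:6](F)(F)F>>C[C@H:8]([CH:1]=[CH2:7])[Si:6](F)(F)F`

`COc1ccc(/[CH:8]=[CH:1]/[CH2:7][Si:6](F)(F)F)cc1>>COc1ccc([C@@H:8]([CH:1]=[CH2:7])[Si:6](F)(F)F)cc1`

As drawn, from left to right, either reaction is a 1,3-silyl shift of an allylsilane.

The single change between the two structures is the group on C8: a methyl group in the methyl member, a 4-methoxyphenyl group in the 4-methoxyphenyl member. That group is bonded directly to C8, one of the reacting atoms, and C8 gains a bond in the reaction. The rest of the two reactants is alike. Each has a three-carbon chain, C7, C1, C8, with a double bond between C1 and C8. C1 and C8 each carry one hydrogen. C7 is a methylene carbon bonded to the silicon atom Si6, which bears three fluorine atoms.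

The bond changes are the same in both reactions. Si6-C8 forms and Si6-C7 breaks, and the trifluorosilyl group passes from one end of the chain to the other. C1-C8 drops to a single bond and C7-C1 rises to a double bond. Each product is a terminal alkene, with C7 as its methylene end. C8 is now a saturated carbon with four different substituents: hydrogen, Si6, C1 and the group that varies.

Each structure is the one optimised at B3LYP-D3(BJ)/def2-SVP, whatever the level of its energy; two barriers that lie 1.0 kcal/mol or less apart count as too close to call; either member's barrier starts from the reactant at its lowest located minimum; the kind of energy and the medium stay the same throughout: electronic energy, in the gas phase.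

At B3LYP/def2-SVP, the methyl member has a barrier of 48.5 kcal/mol and the 4-methoxyphenyl member one of 49.7 kcal/mol, a gap of 1.2 kcal/mol with the methyl member as the lower.

The barriers at B3LYP-D3(BJ)/def2-SVP are 47.1 kcal/mol for the methyl member and 47.7 kcal/mol for the 4-methoxyphenyl member; the gap, 0.6 kcal/mol, is too close to call.

The change from B3LYP/def2-SVP to B3LYP-D3(BJ)/def2-SVP moves the methyl member's barrier by -1.4 kcal/mol and the 4-methoxyphenyl member's by -2.0 kcal/mol: the gap (the 4-methoxyphenyl member's barrier less the methyl member's) goes from +1.2 kcal/mol to +0.6 kcal/mol and so moves by 0.6 kcal/mol.

Taking the counted pairs of the class together, 245 pairs of 186 reactions, by size, the median move is 2.0 kcal/mol for a barrier and 0.4 kcal/mol for a gap, and eight gaps of ten move by 0.8 kcal/mol or less; of the 158 pairs whose gap is called at B3LYP/def2-SVP, the order at B3LYP-D3(BJ)/def2-SVP is the same in 145, the reverse in none and too close to call in 13; this pair is one of those counted.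

Turning to a further pair of the class, the gap at B3LYP/def2-SVP carries over to B3LYP-D3(BJ)/def2-SVP as it is, within 0.8 kcal/mol in eight cases of ten; against a gap's 0.4 kcal/mol, a barrier's own median move is 2.0 kcal/mol: twice as much or more; what is counted is what the change of level does to a pair's gap, not the error of either level.

For this pair the gap's move is 0.6 kcal/mol: within the 0.8 kcal/mol that covers eight cases of ten; the order of the two is called at B3LYP/def2-SVP and too close to call at B3LYP-D3(BJ)/def2-SVP.

How often such an estimate holds was counted on some computed cases of the class; for further cases it may hold less often.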